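Structures first. I start from the drawn reaction of the difluoromethyl member: `CC[CH:1]=[N+:9]=[N-:8].FC(F)[C:4]#[CH:3]>>CC[C@H:1]1[N:9]=[N:8][CH:3]=[C:4]1C(F)F`. C1 is the diazo carbon, and it carries an ethyl group and one hydrogen. N9 sits next to it, and N8 is the terminal nitrogen. On the alkyne, C3 is the terminal carbon with its hydrogen. C4 carries the group that varies.

What must change? C1-C4 forms and N8-C3 forms. The reacting atoms make a ring of five atoms at the transition state: C1, N9, N8, C3 and C4. In the drawn product C1-N9 drops to a single bond, and C4 and C3 keep a double bond between them. The varied group sits directly on C4, and C4 is one end of the new bond to C1.

The diazo partner stays the same throughout: `CCC=[N+]=[N-]`. The alkynes are `C#CC(F)F`, `C#CC1OCCO1`, `C#CC(OC)OC` and `C#Cc1ncco1`.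

I sort them by the atom attached to C4. In three members that atom is a saturated carbon with one hydrogen. It bears two fluorines in the difluoromethyl member. It bears two oxygens in the 1,3-dioxolan-2-yl and dimethoxymethyl members. In the 1,3-dioxolan-2-yl group those oxygens are tied into a ring of five atoms, while in the dimethoxymethyl group each oxygen carries its own methyl. The oxazol-2-yl member is the odd one as drawn: the atom on C4 is a ring carbon flanked by the ring nitrogen and the ring oxygen, and it is double-bonded to that nitrogen.

What would one predict from this alone? From the structures one would expect the diazo compound to donate electrons into the alkyne. A group that pulls density out of the triple bond should lower the barrier, and a group that merely takes up room should raise it. The forecaster reasoned that the oxazol-2-yl ring would conjugate with the triple bond and draw density through its carbon-nitrogen double bond. That member should have the lowest barrier. The forecaster thought that the two fluorines would withdraw strongly by induction, so the difluoromethyl member should come second. The two oxygen-bearing groups were expected to withdraw only weakly. The forecaster judged that the tied-back oxygens of the 1,3-dioxolan-2-yl group would keep clear of C1 and C4. The free methoxy arms of the dimethoxymethyl group would get in the way of the diazo carbon, so that member should have the highest barrier.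

Now I need energies. Unless the sentence names something else, read every energy as electronic energy at ωB97M-V/def2-TZVP on geometries from B3LYP-D3(BJ)/def2-SVP in the gas phase and every barrier as measured from the complex of the two partners.

On to the barriers. The blind forecast that the barriers would rise in the order the oxazol-2-yl member, the difluoromethyl member, the 1,3-dioxolan-2-yl member and the dimethoxymethyl member holds as far as the calculation tells them apart: in rising order of the barrier in electronic energy above the complex of the two partners at ωB97M-V/def2-TZVP//B3LYP-D3(BJ)/def2-SVP in the gas phase: the oxazol-2-yl member, 12.7 kcal/mol, and the difluoromethyl member, 12.8 kcal/mol, about the same; the dimethoxymethyl member, 15.4 kcal/mol, and the 1,3-dioxolan-2-yl member, 15.6 kcal/mol, about the same. The calculation spans a range of 2.9 kcal/mol between the lowest and the highest value of the barrier in electronic energy above the complex of the two partners at ωB97M-V/def2-TZVP//B3LYP-D3(BJ)/def2-SVP in the gas phase in the series.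

I take the reaction energies one at a time. The calculation arrives at a reaction energy for the difluoromethyl member of -59.1 kcal/mol in electronic energy between the minima at the two ends of the path at ωB97M-V/def2-TZVP//B3LYP-D3(BJ)/def2-SVP in the gas phase. Next comes a reaction energy for the 1,3-dioxolan-2-yl member of -57.9 kcal/mol in electronic energy between the minima at the two ends of the path at ωB97M-V/def2-TZVP//B3LYP-D3(BJ)/def2-SVP in the gas phase. Beside it I put a reaction energy for the dimethoxymethyl member of -58.3 kcal/mol in electronic energy between the minima at the two ends of the path at ωB97M-V/def2-TZVP//B3LYP-D3(BJ)/def2-SVP in the gas phase. I also note a reaction energy for the oxazol-2-yl member of -60.2 kcal/mol in electronic energy between the minima at the two ends of the path at ωB97M-V/def2-TZVP//B3LYP-D3(BJ)/def2-SVP in the gas phase.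

Does the reaction energy go along with the barrier here?

Among the four members, in every pair that differs in both, the lower barrier in electronic energy above the complex of the two partners at ωB97M-V/def2-TZVP//B3LYP-D3(BJ)/def2-SVP in the gas phase goes with the lower reaction energy between the minima at the two ends of the path; in one further pair the barrier differs though the reaction energy does not.

I turn to the geometry at the saddle point. The optimised structures have C1-C4 at 2.28 Å and N8-C3 at 2.35 Å at the transition state of the difluoromethyl member, beside C1-C4 at 2.27 Å and N8-C3 at 2.33 Å at the transition state of the 1,3-dioxolan-2-yl member. The other two have C1-C4 at 2.28 Å and N8-C3 at 2.34 Å at the transition state of the dimethoxymethyl member, and C1-C4 at 2.28 Å and N8-C3 at 2.35 Å at the transition state of the oxazol-2-yl member.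

I want bond orders next. Bond orders are Wiberg bond orders in the IAO basis, at B3LYP-D3(BJ)/def2-SVP. Where on the path does the saddle point sit? The transition state is early in all four members. How far have the two new bonds come? On average the two forming bonds stand at 24% of their change in bond order at the transition state of the difluoromethyl member, and on average the two forming bonds stand at 25% of their change in bond order at the transition state of the 1,3-dioxolan-2-yl member. For the remaining pair, on average the two forming bonds stand at 25% of their change in bond order at the transition state of the dimethoxymethyl member, and on average the two forming bonds stand at 24% of their change in bond order at the transition state of the oxazol-2-yl member.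

How evenly do the two new bonds change? I read a synchronicity of 0.90 at the transition state of the difluoromethyl member and a synchronicity of 0.88 at the transition state of the 1,3-dioxolan-2-yl member. Alongside these stand a synchronicity of 0.89 at the transition state of the dimethoxymethyl member and a synchronicity of 0.88 at the transition state of the oxazol-2-yl member.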